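`Clc1ccc([C:1]#[N+:4][S-:2])cc1.c1coc([C:8]#[CH:3])c1>>Clc1ccc(-[c:1]2[n:4][s:2][c:8](-c3ccco3)[cH:3]2)cc1`

`Clc1ccc([C:1]#[N+:4][S-:2])cc1.C[C:8]#[CH:3]>>C[c:8]1[s:2][n:4][c:1](-c2ccc(Cl)cc2)[cH:3]1`

Read from left to right, both reactions drawn here are of one class: each is a 1,3-dipolar cycloaddition of a nitrile sulfide to an alkyne.

Both reactions start from one and the same nitrile sulfide, a chain of C1, N4 and S2 with a chlorophenyl group on C1, its chlorine para to C1. In this chain N4 carries the formal positive charge and S2 the formal negative one. The partner in each case is a terminal alkyne: C3 carries the hydrogen, and C8 carries the substituent. In the 2-furyl member and in the methyl member alike, two bonds form, C1-C3 and S2-C8, and no bond breaks. C1-N4 and C3-C8 are drawn as triple bonds in the reactants and as ring bonds in the products. The one group that differs stands on C8, an atom that gains a bond. The 2-furyl member has a furan ring attached there through the carbon next to its oxygen; the methyl member has a methyl group in that position. Each product is an isothiazole, a five-membered ring of one sulfur, one nitrogen and three carbons. Around this ring the atoms run S2, N4, C1, C3, C8, and C8 closes back on S2. The chlorophenyl group stays on C1 and the hydrogen on C3. The product of the 2-furyl member bears the furan ring on C8, and the product of the methyl member bears the methyl group there.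

The zero of both barriers is the separated molecules; two barriers that lie 1.0 kcal/mol or less apart count as too close to call; no structure is optimised anew in the solvent model: the geometries are the gas-phase ones; all barriers here are electronic energies from one level, B3LYP-D3(BJ)/def2-SVP.

The 2-furyl member's barrier stands at 6.1 kcal/mol and the methyl member's at 7.8 kcal/mol in the gas phase: the 2-furyl member has the lower one, by 1.7 kcal/mol.

In a conductor-like polarizable continuum model of acetonitrile one finds a barrier of 8.4 kcal/mol for the 2-furyl member and of 10.5 kcal/mol for the methyl member; the gap is 2.1 kcal/mol, and the lower barrier is the 2-furyl member's.

The 2-furyl member's barrier moves by +2.3 kcal/mol from the gas phase to the conductor-like model of acetonitrile, the methyl member's by +2.7 kcal/mol; taken as the methyl member's barrier less the 2-furyl member's, the gap is +1.7 kcal/mol in the gas phase and +2.1 kcal/mol in the conductor-like model of acetonitrile, a move of 0.4 kcal/mol.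

Taking the counted pairs of the class together, 312 pairs of 247 reactions, the same change of medium moves a barrier by 2.4 kcal/mol in the median and a pair's gap by 0.2 kcal/mol, sizes without sign; eight of ten gaps move by 0.6 kcal/mol or less; the order that is called in the gas phase, in 99 pairs, stands in the conductor-like model of acetonitrile in 75, is turned round in none and is too close to call in 24; this pair is one of those counted.

For a further pair of this class, the gap in the gas phase stands for the gap in the conductor-like model of acetonitrile, give or take 0.6 kcal/mol in eight cases of ten; against a gap's 0.2 kcal/mol, a barrier's own median move is 2.4 kcal/mol: twice as much or more; none of these numbers says how accurate the continuum model is.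

With 0.4 kcal/mol, the move of this pair's gap lies within the 0.6 kcal/mol that eight of ten keep; the 2-furyl member has the lower barrier in the gas phase and in the conductor-like model of acetonitrile alike: the order holds.

How often such an estimate holds was counted on some computed cases of the class; for further cases it may hold less often.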